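`C[C:4]#[N+:7][CH-:8]/[CH:9]=[C:6](/Cl)[CH3:10]`

Look for two bonds in the drawn reaction, H10-C10 and H10-C4: `C[C:4]#[N+:7][CH-:8]/[CH:9]=[C:6](/Cl)[CH3:10]>>C/[CH:4]=[N:7]/[CH:8]=[CH:9]\[C:6](Cl)=[CH2:10]`. H10-C10 breaks and H10-C4 forms.

As drawn, from left to right, this step is a [1,6] shift of hydrogen from a methyl group, cis to the dipole on the far carbon of the vinyl group, to the nitrile carbon of a C-vinyl nitrile ylide, giving a 2-azatriene.

Now the structure around those atoms. H10 starts on C10, a methyl carbon attached to C6, and C6 also carries the chlorine. C6 is double-bonded to C9, C9 is joined to C8, and C8 is joined to N7. C8 and N7 carry the formal minus and plus charges. C4, the receiving carbon, is triple-bonded to N7 as drawn and bears the other methyl group. The hydrogen therefore has to cross from one end of this chain to the other. In the drawn product C10-C6 rises to a double bond, C9-C8 rises to a double bond, C6-C9 drops to a single bond and C4-N7 drops to a double bond.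

That leaves plain questions for the saddle point. How long are the two bonds to hydrogen there, and how far has each come? The optimised structure has lengths of 1.43 Å for H10-C4 and 1.31 Å for H10-C10 at the transition state. For comparison, the ends of the path have H10-C10 measuring 1.10 Å at the reactant end of the path and H10-C4 measuring 1.11 Å at the product end of the path.

To follow the changes in bonding, note that the bond orders are of Wiberg's kind, in the IAO basis and the charges are IAO charges, at B3LYP-D3(BJ)/def2-SVP. H10-C10 stands at 44% of its change in bond order at the transition state, and H10-C4 stands at 42% of its change in bond order. H10-C10 and H10-C4 are about equally far along at the transition state.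

What is happening along the chain at that point? The saddle point shows a C10-C6 bond order of 1.26 at the transition state and a C9-C8 bond order of 1.31. Beside them stand a C6-C9 bond order of 1.51 and an N7-C8 bond order of 1.41.

Does the travelling hydrogen change its charge on the way? The calculation has a charge of 0.14 e on H10 at the reactant end of the path and a charge of 0.13 e on H10 at the transition state. The receiving carbon shows a charge of -0.03 e on C4 at the reactant end of the path and a charge of 0.04 e on C4 at the transition state.

Where between reactant and product does the saddle point lie? The saddle point is central, and the path runs in one stage.

How high is the climb, and where does the step end? Here energies are given in electronic energy at ωB97M-V/def2-TZVP//B3LYP-D3(BJ)/def2-SVP in the gas phase and a barrier is counted from the minimum at the reactant end of the path, unless something else is named. The climb comes out as a barrier of 13.2 kcal/mol above the minimum at the reactant end of the path, in electronic energy at ωB97M-V/def2-TZVP//B3LYP-D3(BJ)/def2-SVP in the gas phase. The step closes with a -23.3 kcal/mol reaction energy between the minima at the two ends of the path, in electronic energy at ωB97M-V/def2-TZVP//B3LYP-D3(BJ)/def2-SVP in the gas phase.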